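Notes to self, starting from the drawn reaction: `C/[N+:5]([O-:6])=[CH:1]/C1CC1.N#C[C:4](C#N)=[CH2:3]>>C[N:5]1[O:6][C:4](C#N)(C#N)[CH2:3][C@H:1]1C1CC1`. On the left stands a nitrone. N5 carries a methyl group and a formal plus charge, and O6, bonded to N5, carries the formal minus charge. C1 is double-bonded to N5 and holds one hydrogen and a cyclopropyl group, so a three-membered carbon ring sits right next to a reacting carbon. That ring is still there in the product, untouched, and so is the methyl group on N5.

The partner is an alkene with two very different ends. C3 is a plain methylene end, with two hydrogens. C4 bears two cyano groups and no hydrogen. Those cyano groups also reappear unchanged on the right.

Now count connections in the product. It is a ring of five atoms as drawn, and going round it gives N5, O6, C4, C3, C1 and back to N5. So the oxygen ends up on the carbon with the two cyano groups, and the methylene end ends up on the carbon with the cyclopropyl group. Two bonds form in the same step, C1-C3 and O6-C4. C1-N5 drops to a single bond, and C3-C4 drops to a single bond as well. N5-O6 is drawn as a single bond on both sides.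

The formal charges on N5 and O6 are gone in the product as drawn. No hydrogen moves: C1 keeps its one and C3 keeps its two. Nothing leaves either, since every atom of both reactants reappears in the product. C1 is now a stereocentre, drawn with one configuration. At the saddle point the reacting atoms form a ring of five atoms.

No structure was relaxed in a solvent: each number there rests on single points at the gas-phase geometries and is set against the gas phase; energies are electronic, at B3LYP-D3(BJ)/def2-SVP, the barrier counted from the complex of the two partners; 0.5 kcal/mol or less counts as about the same. For this step the calculation finds a barrier of 9.4 kcal/mol in the gas phase. For acetonitrile, the conductor-like model lowers the barrier by 0.8 kcal/mol; SMD lowers it by 1.8 kcal/mol. For toluene, the conductor-like model lowers the barrier by 0.5 kcal/mol; SMD lowers it by 0.9 kcal/mol: the first counts as about the same as in the gas phase. Between the two solvents in the conductor-like model the barrier differs by 0.3 kcal/mol, which counts as about the same. Charges are IAO charges. The labelled atoms are C1, N5 and O6 of the nitrone and C3 and C4 of the alkene; at them C1-C3 and O6-C4 form, and C1-N5 and C3-C4 drop to single bonds. At the transition state the labelled atoms bear 0.15 e less charge, signs aside, than at the reactant end of the path. In every 100 steps computed alike whose labelled atoms bear over 0.10 e less charge, signs aside, at the transition state, acetonitrile in the conductor-like model lowers the barrier in 31, raises it in 33 and leaves it about the same in 36: this step belongs to the 31 with the lower barrier; in SMD acetonitrile lowers this step's barrier.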